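The question is which bonds change in the step `C1CC1[C:7](C1CC1)=[O+:8][O-:4].FC(F)C[OH:6]>>FC(F)C[O:6][C:7](C1CC1)(C1CC1)[O:8][OH:4]`, how far each has come at the transition state, how high the barrier is and where the step ends. C7 carries two cyclopropyl groups and a double bond to O8, which bears a formal positive charge, and O8 is joined to O4, which bears a formal negative charge. O6 carries H6 and a methylene group, and the carbon beyond that methylene bears two fluorine atoms. The step drawn here, read from left to right, is an addition of the O-H bond of a single water or alcohol molecule across a carbonyl oxide, computed in the gas phase. Partner A is `[O-:4][O+:8]=[C:7](C1CC1)C1CC1`, which bears O4, C7 and O8, and partner B is `[OH:6]CC(F)F`, which bears H6 and O6. Comparing the two sides of the drawing, C7-O6 forms, O4-H6 forms, O6-H6 breaks and C7-O8 drops to a single bond. C7 ends with four single bonds, and O4 ends bearing the former H6. This leaves several questions open. How does the transfer of H6 run, which partner gives up electrons, and what does it cost to bend each partner into shape?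

How far apart do the reacting atoms stand at the saddle point? The optimised structure has lengths of 2.15 Å for C7-O6 and 1.23 Å for O4-H6 and 1.21 Å for O6-H6 at the transition state. How far has each bond travelled? To answer this, note that the bond orders are of Wiberg's kind, in the IAO basis and the charges are IAO charges, at B3LYP-D3(BJ)/def2-SVP. For the new bond to C7, C7-O6 has covered 27% of the way to its product bond order at the transition state. For H6, which moves between two oxygens, O4-H6 has covered 40% of the way to its product bond order, and O6-H6 has covered 38% of the way to its product bond order. The carbon-oxygen bond drawn double in partner A shows a bond order of 1.29 for C7-O8. Does H6 move as one event from O6 to O4? Along the path O4-H6 and O6-H6 change together, and O4-H6 and O6-H6 are about equally far along at the transition state. Where does the saddle point lie between the two ends? On average the three forming and breaking bonds stand at 35% of their change in bond order at the transition state, and this is an early transition state. How many stages does the path have? Here the path runs in one stage.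

Which partner gives up electrons? Partner A has given up 0.11 e of charge at the transition state, and partner B has taken up 0.11 e of charge at the transition state.

Energies come next, and energies are given in electronic energy at ωB97M-V/def2-TZVP//B3LYP-D3(BJ)/def2-SVP in the gas phase and a barrier is counted from the complex of the two partners, unless something else is named. What does it cost to bend each partner into shape? The electronic distortion energy of partner B at B3LYP-D3(BJ)/def2-SVP in the gas phase, 25.1 kcal/mol, is larger than that of partner A, 13.3 kcal/mol. Against this cost stands an electronic interaction energy of -49.1 kcal/mol between the two distorted partners at the transition state at B3LYP-D3(BJ)/def2-SVP in the gas phase. How high is the barrier? The calculation gives an 11.8 kcal/mol barrier in electronic energy above the complex of the two partners at ωB97M-V/def2-TZVP//B3LYP-D3(BJ)/def2-SVP in the gas phase. Where does the step end? The path closes with a reaction energy of -20.5 kcal/mol in electronic energy between the minima at the two ends of the path at ωB97M-V/def2-TZVP//B3LYP-D3(BJ)/def2-SVP in the gas phase.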